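In `CO[c:2]1[cH:3][cH:1]o[cH:5]1.C1COC([CH:4]=[O:6])O1>>CO[C:2]1=[CH:3][C@H:1]2O[C@@H:5]1[O:6][C@@H:4]2C1OCCO1`, a methoxy group sits on C2 of the furan ring, directly next to the reacting carbon C5. The other reacting ring carbon, C1, bears only a hydrogen and lies next to C3. Both C1 and C5 are bonded to the ring oxygen. The aldehyde carbon C4 carries a hydrogen and is attached to a five-membered dioxolane ring, at the ring carbon that stands between that ring's two oxygens; O6 is the carbonyl oxygen. As drawn, from left to right, this step is a hetero-Diels-Alder reaction of a diene with a heterodienophile. Two bonds form, C1-C4 and C5-O6. C4-O6 drops to a single bond, C1-C3 and C2-C5 each drop to a single bond, and C3-C2 rises to a double bond. C1 and C5 end up linked by three bridges: the old ring oxygen, the pair C3 and C2, and the pair C4 and O6.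

The forecaster reasoned that the furan would have to give up the stabilisation of its ring and that the carbonyl would lose its strong pi bond. It expected a barrier well above that of an all-carbon cycloaddition to a simple furan. Donation from the methoxy group and the electron-poor aldehyde should ease that climb somewhat. For the reaction energy, the forecaster reasoned that trading these two losses for two sigma bonds should be downhill by a limited amount. The acetal centre at C5 should help, while the bicyclic frame and the lost ring stabilisation should limit the gain.

To put numbers on this, unless something else is named, an energy here is an electronic energy at ωB97M-V/def2-TZVP on geometries from B3LYP-D3(BJ)/def2-SVP in the gas phase and a barrier is counted from the separated molecules. This step's numbers are for its exo transition state. The climb to the saddle point comes to a barrier of 20.5 kcal/mol at ωB97M-V/def2-TZVP//B3LYP-D3(BJ)/def2-SVP in the gas phase, in electronic energy, above the separated molecules. The blind forecast of 26.0 kcal/mol for the barrier in electronic energy above the separated molecules at ωB97M-V/def2-TZVP//B3LYP-D3(BJ)/def2-SVP in the gas phase turned out 5.5 kcal/mol too high.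

The starting point of the count is a choice of its own. Taken from the minimum at the reactant end of the path, the same saddle point has a barrier of 24.7 kcal/mol at ωB97M-V/def2-TZVP//B3LYP-D3(BJ)/def2-SVP in the gas phase, in electronic energy, above the complex of the two partners. Counted from the complex of the two partners the barrier in electronic energy at B3LYP-D3(BJ)/def2-SVP in the gas phase is 6.5 kcal/mol higher than counted from the separated molecules. One caution: in a basis of this size each partner borrows the other's basis functions once the two are close, which lowers the complex and the transition state by a few kcal/mol against the separated molecules (basis-set superposition).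

The level of theory comes next. Keeping the structures of the saddle point and of the minima on both sides as B3LYP-D3(BJ)/def2-SVP gave them, the barrier in electronic energy above the separated molecules in the gas phase is 17.8 kcal/mol at B3LYP-D3(BJ)/def2-SVP, 16.6 kcal/mol at B3LYP-D3(BJ)/6-31G(d), 21.9 kcal/mol at B3LYP-D3(BJ)/def2-TZVP, 23.1 kcal/mol at ωB97X-D/def2-TZVP and 20.5 kcal/mol at ωB97M-V/def2-TZVP. Taken one at a time, in electronic energy in the gas phase, the change from B3LYP-D3(BJ)/def2-SVP to B3LYP-D3(BJ)/6-31G(d)//B3LYP-D3(BJ)/def2-SVP lowers the barrier, counted from the separated molecules, by 1.2 kcal/mol. On the same footing, in electronic energy in the gas phase, the change from B3LYP-D3(BJ)/def2-SVP to B3LYP-D3(BJ)/def2-TZVP//B3LYP-D3(BJ)/def2-SVP raises the barrier, counted from the separated molecules, by 4.1 kcal/mol. Likewise, in electronic energy in the gas phase, the change from B3LYP-D3(BJ)/def2-SVP to ωB97X-D/def2-TZVP//B3LYP-D3(BJ)/def2-SVP raises the barrier, counted from the separated molecules, by 5.3 kcal/mol.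

Continuum media come last. With acetonitrile, going from the gas phase to a conductor-like polarizable continuum model of acetonitrile at B3LYP-D3(BJ)/def2-SVP, in electronic energy, moves the barrier, counted from the separated molecules, by 0.4 kcal/mol: the two values count as about the same, and going from the gas phase to the SMD (solvation model based on density) continuum model of acetonitrile at B3LYP-D3(BJ)/def2-SVP, in electronic energy, moves the barrier, counted from the separated molecules, by 0.6 kcal/mol: the two values count as about the same. With toluene, going from the gas phase to a conductor-like polarizable continuum model of toluene at B3LYP-D3(BJ)/def2-SVP, in electronic energy, moves the barrier, counted from the separated molecules, by 0.2 kcal/mol: the two values count as about the same, and going from the gas phase to the SMD (solvation model based on density) continuum model of toluene at B3LYP-D3(BJ)/def2-SVP, in electronic energy, moves the barrier, counted from the separated molecules, by 0.0 kcal/mol: the two values count as about the same.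

The step leads to the bicyclic product `COC1=C[C@H]2O[C@@H]1O[C@@H]2C1OCCO1`. The path has a reaction energy of 0.0 kcal/mol at ωB97M-V/def2-TZVP//B3LYP-D3(BJ)/def2-SVP in the gas phase, in electronic energy, between the minima at the two ends of the path. The same path has a reaction energy of 5.9 kcal/mol at B3LYP-D3(BJ)/def2-SVP in the gas phase, in electronic energy, between the minima at the two ends of the path. The step has a reaction energy of -8.2 kcal/mol at ωB97M-V/def2-TZVP//B3LYP-D3(BJ)/def2-SVP in the gas phase, in electronic energy, between the separate, relaxed molecules of the two sides. The blind forecast of -9.0 kcal/mol for the reaction energy in electronic energy between the separate, relaxed molecules of the two sides at ωB97M-V/def2-TZVP//B3LYP-D3(BJ)/def2-SVP in the gas phase turned out 0.8 kcal/mol too low, which counts as a hit.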